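Which bonds have to be made, and which have to give way? You read them from the labels: `CC[C:9](C)=[C:4]=O.O=[C:1]=[CH:3]Br>>CC[C@:9]1(C)[C:4](=O)[C@@H:3](Br)[C:1]1=O`. The step drawn here, read from left to right, is a [2+2] cycloaddition of two ketenes to a cyclobutane-1,3-dione. Start on the left. There stands `CC[C:9](C)=[C:4]=O`, a ketene: C9 carries an ethyl group and a methyl group and is double-bonded to C4, and C4 is double-bonded to an oxygen. Beside it stands `O=[C:1]=[CH:3]Br`, also a ketene: C3 carries a hydrogen and a bromine and is double-bonded to C1, and C1 is double-bonded to an oxygen. And on the right? The product `CC[C@:9]1(C)[C:4](=O)[C@@H:3](Br)[C:1]1=O` is a four-membered carbon ring with two carbonyl groups. What is new there? C9-C1 forms, joining the carbon with the ethyl and methyl groups to the carbonyl carbon of the bromine-bearing ketene. C4-C3 forms, joining the carbonyl carbon of the other ketene to the carbon that carries the bromine. What is gone? C9-C4 drops to a single bond, and C3-C1 drops to a single bond. What do you see at C9 and C3 in the product? Each is a stereocentre, drawn with a defined configuration. Both levels are run on one set of geometries, from B3LYP-D3(BJ)/def2-SVP; reaction energies are differences between the separate, relaxed molecules of the two sides; all energies are electronic energies in the gas phase. For this step the calculation gives a reaction energy of -26.9 kcal/mol at B3LYP/def2-SVP and of -34.3 kcal/mol at B3LYP-D3(BJ)/def2-SVP, a shift of -7.4 kcal/mol. For this class (52 counted steps), the shift has its median at -7.3 kcal/mol; -7.9 kcal/mol to -5.2 kcal/mol holds eight of ten; among those counted, this step lies inside that span. As to a further step of the class, its reaction energy at B3LYP/def2-SVP less 7.3 kcal/mol stands for the one at B3LYP-D3(BJ)/def2-SVP, with a margin of 2.1 kcal/mol (how far the span above reaches from its median); such a margin covers the move from one level to the other and says nothing of the error left at the second. Worked on this step, -26.9 kcal/mol less 7.3 kcal/mol makes -34.2 kcal/mol; at B3LYP-D3(BJ)/def2-SVP the calculation gives -34.3 kcal/mol; 0.1 kcal/mol apart, inside the margin.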